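`O=c1onc(-c2cc[c:3]([I:4])cc2)n1-c1ccccc1.[Cu:1]<-1(<-[n]2ccccc2-c2cccc[n]21)[N:2]1C(=O)CCC1`

I start at the metal and read what sits beside Cu1.

`O=c1onc(-c2cc[c:3]([I:4])cc2)n1-c1ccccc1.[Cu:1]<-1(<-[n]2ccccc2-c2cccc[n]21)[N:2]1C(=O)CCC1>>[Cu:1]<-1(<-[n]2c(cccc2)-c2cccc[n]12)([I:4])([c:3]1ccc(cc1)-c1noc(=O)n1-c1ccccc1)[N:2]1C(=O)CCC1`

In the starting complex Cu1 bears bipyridine and a deprotonated pyrrolidinone. Arrows in the drawing mark ligands that give both electrons of the bond. I find N2 in its lactam ring, bonded to Cu1. I turn to the partner next. C3 belongs to a benzene ring and carries I4. Para to C3 stands an oxadiazolone ring, and a phenyl group sits on one of its ring nitrogens. The two drawn molecules form a single complex at the start, and the aryl halide is not yet bound to Cu1 at the start, and its approach is part of the climb. I name the step now. The step is the cleavage of an aryl-halogen bond at a neutral copper complex, an oxidative addition. As drawn, Cu1-C3 and Cu1-I4 form, and C3-I4 breaks. The structures and energies stem from OrbMol v2, which is a neural network potential. All three points were computed with paired spins, as a singlet.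

The forecaster was given the structures, the type of step, the method and a remark on the start, and no number. The forecaster began at the metal and read Cu1 as an electron-rich copper centre, with the anionic lactam nitrogen N2 pushing density onto it and readying it to attack C3. It reasoned that the electron-poor heterocycle para to C3 would ease the step a little, lowering the carbon-iodine antibonding level and stabilising the charge flowing onto the arene. It then weighed the other side: copper resisted the trivalent state, its d electrons being tightly held, and the favourable contact already present between the partners had to be given up. With nothing around the complex to help the polarised saddle point, it settled on a substantial barrier. It judged that the strong Cu1-C3 bond and the moderate Cu1-I4 bond in the crowded product probably did not repay the broken C3-I4 bond and the cost of oxidation, and it placed the end uphill. The forecaster reasoned that an uphill step suggested a late saddle point, with Cu1-C3 almost formed, C3-I4 well stretched, and iodine bridging toward the metal.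

Now I open the calculation. OrbMol v2 was fitted to ωB97M-V/def2-TZVPD, and a small network trained at this level on like steps corrected its electronic energies. I take the energies first. Barriers count from the starting minimum, in gas-phase electronic energy, where nothing else is named. I find a 23.9 kcal/mol barrier in electronic energy. The barrier counts from one arrangement and conformer of the partners, and a lower one is not ruled out. For the barrier in electronic energy the guess stood at 25.0 kcal/mol, 1.1 kcal/mol too high. Zero-point energy is left out of the electronic energies. I then note 23.0 kcal/mol as the free energy of activation at 298 K and one atmosphere (low modes treated after Grimme). The correction enters the electronic energy only, and the thermal terms are the potential's own. The step ends 19.1 kcal/mol above its start in electronic energy, and in free energy at 298 K the end lies at 17.4 kcal/mol against the start. The guess for the end minus the start in electronic energy, 8.0 kcal/mol, lay 11.1 kcal/mol too low.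

I go to the geometry last. At the saddle point Cu1-N2 is 1.97 Å, at the end 1.90 Å. At the transition state Cu1-I4 is 2.54 Å, at the end 2.48 Å. The angle C3-Cu1-I4 goes from 62° in the transition state to 86° at the end. At the saddle point the angle N2-Cu1-C3 is 94°, at the end 84°. I end with the bonds at C3. C3-I4 stands at 2.40 Å in the transition structure, against 2.09 Å at the start and 3.02 Å at the end. The guess for C3-I4 in the transition state, 2.45 Å, lay 0.05 Å too long. At the transition state Cu1-C3 is 2.06 Å, at the end 1.90 Å. The guess for Cu1-C3 in the transition state, 2.00 Å, ended up 0.06 Å too short. One nitrogen of the chelating ligand is held only loosely by copper once this step has ended.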